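`CCC(=O)[C:6](=[CH2:1])[CH2:4][S@@:2](C)=[O:7]`

Two groups catch my eye around the reacting atoms: a methyl sulfoxide on the methylene carbon C4, and an ethyl ketone on the alkene carbon C6. The step as drawn is `CCC(=O)[C:6](=[CH2:1])[CH2:4][S@@:2](C)=[O:7]>>CCC(=O)[C:6]([CH2:1][O:7][S:2]C)=[CH2:4]`. As drawn, from left to right, this step is a [2,3]-sigmatropic rearrangement of an allylic sulfoxide or selenoxide (the Mislow-Evans type).

The reactant is an enone with a sulfoxide arm. C6 carries the ketone carbonyl, a double bond to the terminal methylene C1, and a single bond to C4. S2 is bonded to C4, to a methyl group and to O7, and it is drawn as a stereocentre. The product is an enone too, and also a sulfenate ester: C4 is now the terminal methylene on C6, and C1 is a methylene carrying O7, which in turn is bonded to S2 with its methyl group. On the product side the sulfur has two single bonds and carries no stereo mark. C1-O7 forms and C4-S2 breaks. C1-C6 drops to a single bond, C6-C4 rises to a double bond, and S2-O7 drops to a single bond.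

All energies are electronic energies in the gas phase; only the level of the energy changes: the geometries are those of B3LYP-D3(BJ)/def2-SVP; each reaction energy is taken between the reactant and the product, each at its lowest located minimum. From B3LYP-D3(BJ)/def2-SVP to B3LYP-D3(BJ)/def2-TZVP this step's reaction energy goes from -5.9 kcal/mol to 6.3 kcal/mol; that is a shift of +12.2 kcal/mol; the reaction energy's sign turns between the two levels. In this class, with 139 steps counted, the median shift is +11.6 kcal/mol, with eight of ten between +6.5 kcal/mol and +13.0 kcal/mol; among those counted, this step lies inside that span. Given a further step of the class, the reaction energy at B3LYP-D3(BJ)/def2-TZVP is estimated as the one at B3LYP-D3(BJ)/def2-SVP plus 11.6 kcal/mol, usually to within 5.1 kcal/mol, as far as that span reaches from the median; that margin is on the change of level alone. For this step the rule yields -5.9 kcal/mol plus 11.6 kcal/mol, that is 5.7 kcal/mol, where B3LYP-D3(BJ)/def2-TZVP gives 6.3 kcal/mol; 0.6 kcal/mol apart, inside the margin.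

How often such an estimate holds was counted on some computed cases of the class; for further cases it may hold less often.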